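Two bonds have to form in `C[N-:1][N+:3]#[C:8]C(F)(F)F.C[C:7](c1ncco1)=[O:2]>>C[N:1]1[N:3]=[C:8](C(F)(F)F)[O:2][C@@:7]1(C)c1ncco1`: C8-O2 and N1-C7. No bond is drawn as breaking outright. O2-C7 drops to a single bond, and C8-N3, drawn triple on the left, is drawn double on the right. N1-N3 is a single line on both sides of the drawing, but I want its bond order at the saddle point anyway.

The step drawn here, read from left to right, is a 1,3-dipolar cycloaddition of a nitrile imine to a carbonyl group.

Partner A is `C[N-:1][N+:3]#[C:8]C(F)(F)F`, which bears N1, N3 and C8, and partner B is `C[C:7](=[O:2])c1ncco1`, which bears O2 and C7.

What sits on the reacting atoms? C8 carries the trifluoromethyl group and N1 a methyl group. C7 carries a methyl group plus the oxazole ring, attached through the ring carbon between its nitrogen and oxygen. N3 and O2 carry no substituent at all. In partner A, N1 bears the formal negative charge and N3 the formal positive charge. The drawn product has no formal charges on these atoms, so both disappear on closing the ring.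

Open questions for the saddle point: how long are the new bonds there, how far has each come, and does the path run through one stage or more? Then the energy side: which partner gives electrons, what does bending each partner cost, how high is the barrier, and where does the step end?

Convention for all the bond talk below: by bond order is meant the Wiberg bond order in the IAO basis, by charge the IAO charge, at B3LYP-D3(BJ)/def2-SVP.

The saddle point has a single imaginary frequency of 312i cm-1, and the optimised structure shows lengths of 1.96 Å for C8-O2 and 2.31 Å for N1-C7 at the transition state. For scale, the finished ring has C8-O2 at 1.36 Å at the product end of the path and N1-C7 at 1.49 Å. The bond order of N1-C7 at the transition state, 0.22, is smaller than that of C8-O2, 0.31. In terms of progress, C8-O2 has covered 30% of the way to its product bond order at the transition state, and N1-C7 has covered 23% of the way to its product bond order. On average the two forming bonds stand at 26% of their change in bond order. The existing bonds in the ring carry C8-N3 with a bond order of 1.94, O2-C7 with a bond order of 1.54 and N1-N3 with a bond order of 1.50. The transition state is early, and along the path the bonds change in one stage.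

Now the electron flow between the two molecules. Partner A has given up 0.05 e of charge at the transition state, and partner B has taken up 0.05 e of charge at the transition state. For the frontier orbitals, the gap from the HOMO of partner B to the LUMO of partner A at B3LYP-D3(BJ)/def2-SVP, 5.8 eV, is larger than the gap from the HOMO of partner A to the LUMO of partner B at B3LYP-D3(BJ)/def2-SVP, 5.0 eV.

Energies now: barriers are counted from the separated molecules; unless something else is named they are given in electronic energy with zero-point energy, in the gas phase, at M06-2X/def2-TZVP//B3LYP-D3(BJ)/def2-SVP.

The climb comes out as a barrier of 12.3 kcal/mol in electronic energy with zero-point energy above the separated molecules at M06-2X/def2-TZVP//B3LYP-D3(BJ)/def2-SVP in the gas phase.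

What does it cost to bend each partner into shape? In the calculation, the electronic distortion energy of partner A at B3LYP-D3(BJ)/def2-SVP in the gas phase, 17.6 kcal/mol, is larger than that of partner B, 3.8 kcal/mol. The 17.6 kcal/mol of electronic energy to distort partner A, the 3.8 kcal/mol of electronic energy to distort partner B and the electronic interaction energy of -17.9 kcal/mol between them add up to the barrier of 3.5 kcal/mol in electronic energy above the separated molecules at B3LYP-D3(BJ)/def2-SVP in the gas phase.

Where does the step end? The calculation places the product at a -49.4 kcal/mol reaction energy in electronic energy with zero-point energy between the separate, relaxed molecules of the two sides at M06-2X/def2-TZVP//B3LYP-D3(BJ)/def2-SVP in the gas phase.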